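`C[Se@@:2](=[O:8])[CH2:1]/[CH:6]=[CH:3]/c1ccccn1`

The selenium atom Se2 of the reactant carries a methyl group, the oxygen O8 and the methylene carbon C1, and a pyridine ring sits on the alkene carbon C3, as the reaction drawn here from left to right sets out: `C[Se@@:2](=[O:8])[CH2:1]/[CH:6]=[CH:3]/c1ccccn1>>C[Se:2][O:8][C@@H:3](c1ccccn1)[CH:6]=[CH2:1]`. As drawn, from left to right, this step is a [2,3]-sigmatropic rearrangement of an allylic sulfoxide or selenoxide (the Mislow-Evans type).

Three carbons link the selenium to the pyridine ring: the methylene carbon C1, with its two hydrogens, then C6 and C3, each with one hydrogen and joined by a double bond. That double bond is drawn trans, with C1 and the ring on opposite sides of it. The ring is bonded to C3 through the carbon next to its nitrogen, and that nitrogen stands outside the set of reacting atoms. Se2 is drawn as a stereocentre, with a double bond to O8. The oxygen is thus attached at one end of the selenium, and the carbon that it reaches is the one bearing the ring. In this step C3-O8 forms and C1-Se2 breaks. Along the chain, C6-C1 rises to a double bond and C3-C6 drops to a single bond, while Se2-O8 drops to a single bond. At the saddle point the reacting atoms C1, Se2, O8, C3 and C6 form a ring of five atoms. The product, `[CH2:1]=[CH:6][C@@H:3]([O:8][Se:2]C)c1ccccn1`, has a terminal methylene end at C1 and a new stereocentre at C3, which bears the pyridine ring, a hydrogen and the oxygen; Se2 now carries the methyl group and O8.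

Electronic energies in the gas phase, barriers from the reactant at its lowest located minimum; both levels on geometries from B3LYP-D3(BJ)/def2-SVP. This step's barrier is 9.7 kcal/mol at B3LYP/def2-SVP and 8.4 kcal/mol at B3LYP-D3(BJ)/def2-SVP: it moves by -1.3 kcal/mol. Over 63 steps of the class, computed alike, that change has a median of -0.8 kcal/mol; its middle eight tenths run from -1.4 kcal/mol to 0.0 kcal/mol: this step lies inside that span. In eight of ten or more of these steps the class's median, added to the barrier at B3LYP/def2-SVP, gave the barrier at B3LYP-D3(BJ)/def2-SVP to within 0.8 kcal/mol: on a next step of the class computed alike allow for that much. For this step the sum is 8.9 kcal/mol and the barrier at B3LYP-D3(BJ)/def2-SVP 8.4 kcal/mol: 0.5 kcal/mol apart, within the allowance; without the median added the miss is 1.3 kcal/mol; this step is itself among the 63 steps counted. B3LYP-D3(BJ)/def2-SVP puts this step's barrier too low: on the same geometries ωB97M-V/def2-TZVP gives 16.9 kcal/mol.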